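`[CoH:4]<-1(<-[C-:6]#[O+])(<-[CH2:5]=[CH:3]1[C@@]1(O[C@@]2(OC(=O)C=C2C)CC1)C)(<-[C-]#[O+])<-[P:1](c1ccccc1)(c1ccccc1)c1ccccc1`

Next to the metal, Co4, stand a hydride, H4, and the terminal alkene C3-C5, and these are the partners in the step. C3 bears a ring carbon that carries a methyl group; that ring is a five-membered oxygen ring, joined at a spiro centre to a five-membered unsaturated lactone. The step is drawn here: `[CoH:4]<-1(<-[C-:6]#[O+])(<-[CH2:5]=[CH:3]1[C@@]1(O[C@@]2(OC(=O)C=C2C)CC1)C)(<-[C-]#[O+])<-[P:1](c1ccccc1)(c1ccccc1)c1ccccc1>>[Co:4]([C@H:3]([C@]1(CC[C@@]2(O1)OC(C=C2C)=O)C)[CH3:5])(<-[C-:6]#[O+])(<-[P:1](c1ccccc1)(c1ccccc1)c1ccccc1)<-[C-]#[O+]`. The ligands of Co4 at the start include triphenylphosphine and two carbon monoxide ligands. An arrow in the drawing shows a ligand atom that lends electrons to the metal, and neighbouring carbons with arrows are held side-on as one unit. The moving atoms are H4 and C5, while C3 stays bonded to Co4 in both drawings. What happens here is an insertion of an alkene into a cobalt-hydrogen bond that gives the branched alkyl. C5-H4 forms, and Co4-H4 and Co4-C5 pass into an agostic contact. The geometries and energies are those of a neural network potential, OrbMol v2; OrbMol v2 approximates ωB97M-V/def2-TZVPD, and a small network taught at this level on similar steps corrected energies and geometries alike.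

The drawing leaves several matters open. How does the alkene lie against the metal and the hydride? At the start the alkene lies across the line from Co4 to H4, and at the transition state it is still partly turned. Where does the phosphorus ligand stand with respect to the hydride? At the start P1 stands beside H4 on Co4, and at the end it still stands beside H4. Does anything still tie H4 and C5 to the metal once the alkyl has formed? At the end H4 and C5 are held by Co4 in an agostic contact that is not drawn. Which spin state does the complex carry? All three points were calculated with paired spins, as a singlet. How many ligand arrangements enter the account? One arrangement of the ligands was computed. Do the lactone and its ring alkene compete for the metal? No other reactive group of the molecule was tested.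

The shape can now be followed from the outset through the top to the finish. At the top Co4-H4 is 1.49 Å; it is 1.47 Å at the outset and 1.75 Å at the finish. Co4-C5 passes from 2.04 Å through 2.06 Å at the top to 2.20 Å. C5-H4 is 1.61 Å at the top and 1.16 Å at the finish. C3-C5 moves from 1.40 Å through 1.42 Å at the top to 1.50 Å. At the top Co4-C3 is 2.03 Å, at the finish 1.96 Å. At the outset Co4-C6 is 1.82 Å, at the top 1.78 Å, at the finish 1.77 Å. The angle C3-Co4-H4 is 84° at the top, and the angle Co4-H4-C5 is 83° at the top.

Counting starts at the starting form, with gas-phase electronic energy. The insertion takes a climb of 10.3 kcal/mol to the saddle point. The barrier is that of one initial conformer. End minus start is 0.2 kcal/mol, too little to call one the lower. The electronic energies include no zero-point energy, while a hydrogen moves in this step. This is a single step of the cycle, from a complex taken as already formed. Which carbon ends on cobalt was set by the drawing and not found by the calculation.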